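`[c:5]1([c:7](-[c:6]2[c:8](/[CH:3]=N/N=C(N)N)n3c([n:9]2)scc3)[cH:2]c(c(c1)OC)OC)[N+:1](=[O:10])[O-]`

The molecule consists of a benzene ring and a fused bicycle of imidazole and thiazole rings, joined by a single bond from C7 of the benzene ring to C6 of the imidazole ring. The benzene ring carries a pair of methoxy groups and, on C5, a nitro group, while C8 of the imidazole ring carries a hydrazone arm. The structure is `[c:5]1([c:7](-[c:6]2[c:8](/[CH:3]=N/N=C(N)N)n3c([n:9]2)scc3)[cH:2]c(c(c1)OC)OC)[N+:1](=[O:10])[O-]`. The moving part is C6-C7. The step is the passage of two joined aromatic rings through one plane. Around C6-C7, N9 is bare, C8 bears an alkene or imine carbon, C2 bears a hydrogen and C5 bears a nitro group. At the saddle point C8 faces C2 and N9 faces C5. Only this passage was computed, not the one that brings C8 past C5.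

The forecaster compared the neighbours of the bond and found them very unequal, with the nitro group and the hydrazone arm as the large partners and H2 and N9 as the small ones. The flat form in question paired large with small, which made it the easier of the two planar passages, since the other pushed the nitro group against the arm. At the start the forecaster pictured the rings as well twisted, with the nitro group and the arm meeting on one face and the nitro oxygens repelling the lone pair on N9, while some conjugation held the angle short of perpendicular. On the way to planarity two costs were foreseen: the hydrazone carbon and H3 pressed against H2, though the wide exterior angles of the imidazole ring gave some relief, and the nitro group had to turn out of the benzene plane to avoid N9, giving up its conjugation. The forecaster allowed that the central bond could bend and stretch a little and that the arm could tilt. Conjugation gained between the rings and attraction between N9 and the positive nitro nitrogen were taken to repay part of the cost. The forecast was therefore a barrier of moderate height.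

The source of geometries and energies is the neural network potential OrbMol v2. The angle between the two ring planes moves from about 55° through 5° at the saddle to about 60°, and the torsion C8-C6-C7-C5 is -174° at the saddle. For the twist at the start the guess, 55°, equals what was computed. On the edge where C8 faces C2, the closest contact at the saddle point is H3···H2 at 1.87 Å, and on the edge where N9 faces C5, the closest contact at the transition state is N9···N1 at 2.65 Å. C6-C7 keeps the value 1.47 Å from start to end, while the angle C8-C6-C7 is 127° before the turn, 130° in the transition structure and 127° after the turn. C5-N1 turns as well on the way. Gas-phase electronic energy is meant, counted from the first minimum. On this scale the passage crosses a saddle point 6.4 kcal/mol above the start. The path started from a single starting conformer. For the barrier the forecast was 6.5 kcal/mol, 0.1 kcal/mol too high. The end minus the start is 0.1 kcal/mol, too little to call one the lower. The potential imitates ωB97M-V with def2-TZVPD.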